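`COC(=O)O[C:3](=[CH2:9])[CH2:4][O:6][C:2]#[N:8]>>COC(=O)O[C:3]([CH2:9][N:8]=[C:2]=[O:6])=[CH2:4]`

`CC(=O)[C:3](=[CH2:9])[CH2:4][O:6][C:2]#[N:8]>>CC(=O)[C:3]([CH2:9][N:8]=[C:2]=[O:6])=[CH2:4]`

Read from left to right, both reactions drawn here are of one class: each is a [3,3]-sigmatropic rearrangement of an allylic cyanate or thiocyanate to an isocyanate or isothiocyanate.

One change between the two structures: the group on C3. The methoxycarbonyloxy member has a methoxycarbonyloxy group there, attached through an oxygen atom; the acetyl member has an acetyl group, attached through its carbonyl carbon. The rest of the two reactants is identical. C3 is double-bonded to the methylene carbon C9 and single-bonded to the methylene carbon C4. C4 carries O6, O6 is joined to C2, and C2 is triple-bonded to N8. In both members, N8-C9 forms and O6-C4 breaks. In the same step, C2-O6 rises to a double bond, N8-C2 drops to a double bond, C4-C3 rises to a double bond and C3-C9 drops to a single bond. At the transition state, C3, C4, O6, C2, N8 and C9 form a ring of six atoms. The varied group sits on C3, an atom that neither forms nor breaks a bond, directly next to C4, which breaks one, and C9, which forms one. Each product is an isocyanate: C9 carries N8, N8 is double-bonded to C2, and C2 is double-bonded to O6. C3 keeps its group and is double-bonded to C4.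

No lower barrier is named where the two lie within 1.0 kcal/mol; for either member a barrier is the height above the reactant at its lowest located minimum; both levels use one set of geometries, optimised at B3LYP-D3(BJ)/def2-SVP; the numbers compared are electronic energies in the gas phase.

At B3LYP-D3(BJ)/def2-SVP, the methoxycarbonyloxy member has a barrier of 18.9 kcal/mol and the acetyl member one of 15.4 kcal/mol, a gap of 3.5 kcal/mol with the acetyl member as the lower.

The methoxycarbonyloxy member's barrier stands at 22.0 kcal/mol and the acetyl member's at 18.7 kcal/mol at ωB97M-V/def2-TZVP, a gap of 3.3 kcal/mol with the acetyl member as the lower.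

Between B3LYP-D3(BJ)/def2-SVP and ωB97M-V/def2-TZVP the two barriers move by +3.1 kcal/mol (the methoxycarbonyloxy member) and +3.3 kcal/mol (the acetyl member); with its sign, as the acetyl member's barrier less the methoxycarbonyloxy member's, the gap reads -3.5 kcal/mol and then -3.3 kcal/mol: a move of 0.2 kcal/mol.

Over 206 counted pairs, made of 148 reactions of this class, the median size of a barrier's move is 5.0 kcal/mol, that of a gap's move 0.7 kcal/mol; 1.5 kcal/mol or less is the move of eight gaps in ten; 141 of the pairs have a gap that is called at B3LYP-D3(BJ)/def2-SVP: at ωB97M-V/def2-TZVP the order is kept in 126 of these, turned round in none and too close to call in 15; this pair is one of those counted.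

As for a further pair of this class, the estimate of the gap at ωB97M-V/def2-TZVP is the gap at B3LYP-D3(BJ)/def2-SVP, to within 1.5 kcal/mol in eight cases of ten; a barrier by itself moves by 5.0 kcal/mol in the median, at least twice as far as a gap (0.7 kcal/mol); what is counted is what the change of level does to a pair's gap, not the error of either level.

This pair's gap moves by 0.2 kcal/mol, within the allowance of 1.5 kcal/mol; the order of the two holds, with the acetyl member the lower at B3LYP-D3(BJ)/def2-SVP as at ωB97M-V/def2-TZVP.

How often such an estimate holds was counted on some computed cases of the class; for further cases it may hold less often.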